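`C/[N:3]=[CH:4]/[CH:5]=[CH:7]\[O:1][C:2](=O)c1cccc([N+](=O)[O-])c1>>C[N:3](/[CH:4]=[CH:5]\[CH:7]=[O:1])[C:2](=O)c1cccc([N+](=O)[O-])c1`

`C[Si](C)(C)C[C:2](=O)[O:1]/[CH:7]=[CH:5]\[CH:4]=[N:3]\C>>C[Si](C)(C)C[C:2](=O)[N:3](C)/[CH:4]=[CH:5]\[CH:7]=[O:1]`

The two reactions drawn here belong to one class: read from left to right, each is a 1,5-shift of an acyl group from oxygen to nitrogen.

Same in both reactions: the chain and everything that happens along it. Each reactant is an open chain running N3, C4, C5, C7, O1, with a methyl group on N3. N3-C4 and C5-C7 are drawn as double bonds. That makes one end an imine and the other an enol ester, with O1 tied to the acyl carbon C2. N3-C2 forms and O1-C2 breaks. Along the chain, N3-C4 drops to a single bond and C5-C7 drops to a single bond. C4-C5 rises to a double bond, and C7-O1 rises to a double bond. C2 keeps its carbonyl oxygen throughout.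

The one thing changed is the group on C2. C2 is the carbon at both the forming and the breaking bond, so this group sits directly on a reacting atom. In the 3-nitrophenyl member it is a benzene ring joined to C2 through a ring carbon, with a nitro group meta to that link. In the (trimethylsilyl)methyl member it is a methylene joined to C2, and that methylene carries a silicon with three methyl groups. The nitro group and the silicon stand further off from the reacting atoms.

Each product is an amide at N3: that nitrogen carries the methyl group, C2 and C4. The chain from C4 through C5 ends at C7 in an aldehyde, with O1 as its oxygen.

Two barriers that lie 1.0 kcal/mol or less apart count as too close to call; one set of geometries, from B3LYP-D3(BJ)/def2-SVP, serves both levels; a barrier means, for both members, the height above the reactant at its lowest located minimum; the barriers are given in electronic energy, in the gas phase.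

At B3LYP-D3(BJ)/def2-SVP one finds a barrier of 11.5 kcal/mol for the 3-nitrophenyl member and of 13.7 kcal/mol for the (trimethylsilyl)methyl member: the 3-nitrophenyl member has the lower barrier, by 2.2 kcal/mol.

The 3-nitrophenyl member comes to a barrier of 11.8 kcal/mol at ωB97M-V/def2-TZVP, the (trimethylsilyl)methyl member to one of 16.7 kcal/mol: the two lie 4.9 kcal/mol apart, and the 3-nitrophenyl member has the lower barrier.

The change from B3LYP-D3(BJ)/def2-SVP to ωB97M-V/def2-TZVP moves the 3-nitrophenyl member's barrier by +0.3 kcal/mol and the (trimethylsilyl)methyl member's by +3.0 kcal/mol; the (trimethylsilyl)methyl member's barrier less the 3-nitrophenyl member's makes a gap of +2.2 kcal/mol before the change and of +4.9 kcal/mol after, a move of 2.7 kcal/mol.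

Taking the counted pairs of the class together, 171 pairs of 150 reactions, a single barrier moves by a median of 2.8 kcal/mol, the gap of a pair by a median of 0.5 kcal/mol, signs left aside; eight of ten gaps stay within 1.2 kcal/mol; among the 104 pairs with a called gap at B3LYP-D3(BJ)/def2-SVP the order is the same at ωB97M-V/def2-TZVP for 94, the other way round for none and too close to call for 10; this pair is among those counted.

When a further pair of the class is taken up, carry the gap over from B3LYP-D3(BJ)/def2-SVP to ωB97M-V/def2-TZVP unchanged and allow 1.2 kcal/mol, which covers eight cases of ten; the barriers themselves move at least twice as far: 2.8 kcal/mol in the median against 0.5 kcal/mol; how true either level is lies outside these numbers.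

With 2.7 kcal/mol, the move of this pair's gap lies beyond the allowance of 1.2 kcal/mol; the 3-nitrophenyl member has the lower barrier at B3LYP-D3(BJ)/def2-SVP and at ωB97M-V/def2-TZVP alike: the order holds.

How often such an estimate holds was counted on some computed cases of the class; for further cases it may hold less often.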